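As a synthetic chemist, I start with the drawing: `CC[CH2:9]/[C:7](Cl)=[CH:11]\[CH:10]=[CH:8]/[CH:2]=[CH2:4]>>CC\[CH:9]=[C:7](Cl)/[CH:11]=[CH:10]\[CH:8]=[CH:2]/[CH3:4]`. C9 carries an ethyl group and two hydrogens, one of them H9, and it sits next to C7, which carries the chlorine. At the far end of the chain, C4 is a methylene end bonded to C2. Three double bonds lie in a row between C7 and C4, with a single bond between each pair.

Comparing the two sides, H9-C9 breaks and H9-C4 forms. C7-C11, C10-C8 and C2-C4 each drop to a single bond, while C9-C7, C11-C10 and C8-C2 each rise to a double bond.

The step drawn here, read from left to right, is a [1,7]-sigmatropic hydrogen shift.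

What does it cost to get this hydrogen across the chain? How far does that figure move when the kind of energy changes, and how far when the method changes? Does a surrounding medium move it at all? One saddle point can be quoted in several ways, so the convention comes before any figure. In this account, energies are given in electronic energy at ωB97M-V/def2-TZVP//B3LYP-D3(BJ)/def2-SVP in the gas phase, unless something else is named, and a barrier is counted from the reactant at its lowest located minimum.

The starting figure for the shift of H9 is a barrier of 29.8 kcal/mol in electronic energy above the reactant at its lowest located minimum at ωB97M-V/def2-TZVP//B3LYP-D3(BJ)/def2-SVP in the gas phase.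

From the bare electronic energy, the next stop on the way to a working figure is a barrier of 27.0 kcal/mol in electronic energy with zero-point energy above the reactant at its lowest located minimum at ωB97M-V/def2-TZVP//B3LYP-D3(BJ)/def2-SVP in the gas phase. Then comes a barrier of 26.2 kcal/mol in enthalpy above the reactant at its lowest located minimum at ωB97M-V/def2-TZVP//B3LYP-D3(BJ)/def2-SVP in the gas phase.

The quantity that ties a barrier to the speed of a reaction is the gap between the reactant and the saddle point with heat and disorder both counted in.

For this saddle point, the calculation has a barrier of 28.7 kcal/mol in free energy (harmonic, 1 atm) above the reactant at its lowest located minimum at ωB97M-V/def2-TZVP//B3LYP-D3(BJ)/def2-SVP in the gas phase. A change of standard state brings a barrier of 28.7 kcal/mol in free energy (harmonic, 1 M) above the reactant at its lowest located minimum at ωB97M-V/def2-TZVP//B3LYP-D3(BJ)/def2-SVP in the gas phase. A different treatment of the low modes brings a barrier of 28.2 kcal/mol in free energy (low modes after Grimme, 1 atm) above the reactant at its lowest located minimum at ωB97M-V/def2-TZVP//B3LYP-D3(BJ)/def2-SVP in the gas phase. With both changes in place, the entry is a barrier of 28.2 kcal/mol in free energy (low modes after Grimme, 1 M) above the reactant at its lowest located minimum at ωB97M-V/def2-TZVP//B3LYP-D3(BJ)/def2-SVP in the gas phase.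

Now keep the geometries and change the method. On the geometries optimised at B3LYP-D3(BJ)/def2-SVP, the saddle point's and those of the minima on both sides, the barrier in electronic energy above the reactant at its lowest located minimum in the gas phase comes to 24.1 kcal/mol at B3LYP-D3(BJ)/def2-SVP, 28.8 kcal/mol at M06-2X/def2-TZVP, 23.5 kcal/mol at PBE0-D3(BJ)/def2-TZVP and 29.8 kcal/mol at ωB97M-V/def2-TZVP.

Set against the method that produced the geometries, in electronic energy in the gas phase, the change from B3LYP-D3(BJ)/def2-SVP to M06-2X/def2-TZVP//B3LYP-D3(BJ)/def2-SVP raises the barrier, counted from the reactant at its lowest located minimum, by 4.7 kcal/mol. In the second comparison, in electronic energy in the gas phase, the change from B3LYP-D3(BJ)/def2-SVP to PBE0-D3(BJ)/def2-TZVP//B3LYP-D3(BJ)/def2-SVP moves the barrier, counted from the reactant at its lowest located minimum, by 0.6 kcal/mol, which counts as about the same.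

What happens once the molecule is surrounded by a continuum? Taking two models for one solvent, going from the gas phase to a conductor-like polarizable continuum model of acetonitrile at B3LYP-D3(BJ)/def2-SVP, in electronic energy, moves the barrier, counted from the reactant at its lowest located minimum, by 0.6 kcal/mol, which counts as about the same, and going from the gas phase to the SMD (solvation model based on density) continuum model of acetonitrile at B3LYP-D3(BJ)/def2-SVP, in electronic energy, moves the barrier, counted from the reactant at its lowest located minimum, by 0.5 kcal/mol, which counts as about the same. For the second solvent, going from the gas phase to a conductor-like polarizable continuum model of toluene at B3LYP-D3(BJ)/def2-SVP, in electronic energy, moves the barrier, counted from the reactant at its lowest located minimum, by 0.3 kcal/mol, which counts as about the same, and going from the gas phase to the SMD (solvation model based on density) continuum model of toluene at B3LYP-D3(BJ)/def2-SVP, in electronic energy, moves the barrier, counted from the reactant at its lowest located minimum, by 0.1 kcal/mol, which counts as about the same.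

Where does the step lead? C4 has become a methyl group, and C9 now carries one hydrogen, the ethyl group and a double bond to C7.

The step shows a -5.0 kcal/mol reaction energy in electronic energy between the minima at the two ends of the path at B3LYP-D3(BJ)/def2-SVP in the gas phase. It also shows a -5.7 kcal/mol reaction energy in electronic energy between the minima at the two ends of the path at ωB97M-V/def2-TZVP//B3LYP-D3(BJ)/def2-SVP in the gas phase.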